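In `CC[CH:7]=[C:5]=O.CCC(C)=[C:3]=[O:6]>>CC/C(C)=[C:3]1\[C@@H:7](CC)[C:5](=O)[O:6]1`, C7-C3 forms, C5-O6 forms, C7-C5 drops to a single bond and C3-O6 drops to a single bond: what barrier does this step carry, and what margin belongs on a further reaction of its class?

The step drawn here, read from left to right, is a [2+2] cycloaddition of two ketenes to a 4-alkylidene beta-lactone (the diketene type).

The left-hand molecule, `CC[CH:7]=[C:5]=O`, is a ketene with one ethyl group. C7 bears that ethyl group and one hydrogen and is double-bonded to C5, and C5 is double-bonded to an oxygen that carries no label. The right-hand molecule, `CCC(C)=[C:3]=[O:6]`, is a ketene with two groups on its outer carbon, an ethyl and a methyl. That outer carbon carries no label and is double-bonded to C3, and C3 is double-bonded to O6.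

The two ketenes take different parts. The ethyl ketene reacts through its carbon-carbon double bond, C7-C5, and the other ketene reacts through its carbon-oxygen double bond, C3-O6. The double bond between C3 and the carbon with the ethyl and methyl groups stands on both sides of the arrow, and so does the double bond between C5 and its unlabelled oxygen.

The product, `CC/C(C)=[C:3]1\[C@@H:7](CC)[C:5](=O)[O:6]1`, holds one new ring of four atoms: three carbons and one oxygen. C7 now bears its hydrogen and its ethyl group inside that ring and is a stereocentre, drawn with one configuration. C5 is the carbonyl carbon of a cyclic ester, with O6 as the ring oxygen. C3 bears O6 and C7 and carries the double bond that leaves the ring.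

Counted from the separated molecules; in this class two molecules meet at the saddle point; all at B3LYP-D3(BJ)/def2-SVP, geometries and harmonic frequencies too, as ideal gases at 298.15 K and 1 atm each.

Added here are the changes in zero-point energy and thermal enthalpy and the entropy term, which is minus the temperature times the change in entropy.

The barrier goes from 16.9 kcal/mol in electronic energy to 31.2 kcal/mol in free energy: by +14.3 kcal/mol.

The entropy term alone comes to +13.8 kcal/mol: at the saddle point two molecules move as one unit, and free motion has turned into vibration.

272 reactions of the class are counted: their median correction is +14.0 kcal/mol, and four of five run from +13.1 kcal/mol to +14.9 kcal/mol; here it lies inside that range.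

For a further reaction of the class: its electronic barrier plus 14.0 kcal/mol, margin 0.9 kcal/mol: enough in at least four of five counted reactions.

This reaction's own sum, 30.9 kcal/mol, misses the computed 31.2 kcal/mol by 0.3 kcal/mol: inside the margin.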